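The bonds to be made and broken take their labels from the reaction as drawn: `CN=[C:5]=[N:1]C.c1ccc([C:2](=[O:3])[OH:4])nc1>>C/N=[C:5](/[NH:1]C)[O:3][C:2](c1ccccn1)=[O:4]`. The step drawn here, read from left to right, is an addition of a carboxylic acid to a carbodiimide over a ring of six, giving the O-acylisourea. The carbodiimide carries a methyl group on each nitrogen, and its central carbon C5 is doubly bonded to N1 and to a second nitrogen. The acid is a pyridine with the carboxyl group on the ring carbon next to the ring nitrogen: C2 is the carboxyl carbon, O3 its carbonyl oxygen, and O4 its hydroxyl oxygen, which bears H4. H4 passes from O4 to N1, so that O4-H4 breaks and N1-H4 forms, and N1-C5 drops to a single bond. C5-O3 forms between the central carbon of the carbodiimide and the oxygen that held no hydrogen in the acid. O3-C2 drops to a single bond, and C2-O4 rises to a double bond. In the product C5 is bonded to O3, to N1 and, by a double bond, to the second nitrogen, and N1 bears the former H4 and its methyl group. C2 bears the pyridine ring, O3 and O4. The structures are the gas-phase ones throughout, and a solvent model is laid on them in single-point calculations; the barriers told here are electronic energies, all at B3LYP-D3(BJ)/def2-SVP; as its zero a barrier has the separated molecules. For this step a barrier of 2.6 kcal/mol in a conductor-like polarizable continuum model of acetonitrile stands beside one of 3.8 kcal/mol in the SMD (solvation model based on density) continuum model of acetonitrile; that makes a shift of +1.2 kcal/mol. Among the steps counted for the class, 47 in all, the median shift of the barrier is +0.9 kcal/mol; eight of ten lie between +0.6 kcal/mol and +1.2 kcal/mol; this step belongs to those counted and lies at the upper edge of that span. Where a further step of this class comes in, to get the barrier in the SMD model of acetonitrile, add 0.9 kcal/mol to the one in the conductor-like model of acetonitrile, the margin being 0.3 kcal/mol (so far does the span reach from its median); the margin is on the shift alone, not on how true either model is. Carried out on this step, the rule gives 2.6 kcal/mol plus 0.9 kcal/mol, that is 3.5 kcal/mol, and the calculation in the SMD model of acetonitrile has 3.8 kcal/mol, so that 0.3 kcal/mol lies between the two, inside the margin; the barrier in the conductor-like model of acetonitrile, left as it is, lies 1.2 kcal/mol from the value computed in the SMD model of acetonitrile.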